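`CC[N:6](/[CH:5]=[N:4]/COC)[C:2](C)=O`

I start with the drawing. N6 carries an ethyl group and an acetyl group, and it is also bonded to C5. C2 is the acetyl carbon, with its methyl group and its oxygen. C5 bears one hydrogen and is double-bonded to N4. N4 carries a methoxymethyl group. That is the left side.

Now I write the whole change down: `CC[N:6](/[CH:5]=[N:4]/COC)[C:2](C)=O>>CC/[N:6]=[CH:5]/[N:4](COC)[C:2](C)=O`.

As drawn, from left to right, this step is a 1,3-shift of an acyl group between the two nitrogens of an amidine.

I compare the two sides. The acetyl group has changed nitrogen. C2-N6 breaks. C2-N4 forms. N6-C5 rises to a double bond. C5-N4 drops to a single bond. The ethyl group stays on N6. The methoxymethyl group stays on N4. The hydrogen stays on C5.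

Next, the geometries. The saddle point and the minima on both sides were optimised at B3LYP-D3(BJ)/def2-SVP. Every other level I use is a single point on those geometries.

So I have questions. How high is the barrier? What does each other level give for this same saddle point? How large is the energy gap between the two ends? How far does each barrier lie from the one at the geometry's own level?

I need an energy now. The setting, unless another is named: electronic energy, B3LYP-D3(BJ)/def2-SVP, the gas phase, with a barrier measured from the reactant at its lowest located minimum.

The calculation finds for this step a barrier that comes to 39.2 kcal/mol above the reactant at its lowest located minimum, in electronic energy at B3LYP-D3(BJ)/def2-SVP in the gas phase. I change the basis set alone. That single point gives a barrier that comes to 40.0 kcal/mol above the reactant at its lowest located minimum, in electronic energy at B3LYP-D3(BJ)/def2-TZVP//B3LYP-D3(BJ)/def2-SVP in the gas phase. Now I change the method and keep that basis set. Here I get a barrier that comes to 40.7 kcal/mol above the reactant at its lowest located minimum, in electronic energy at ωB97M-V/def2-TZVP//B3LYP-D3(BJ)/def2-SVP in the gas phase. One level remains, with a different functional and a different basis set. Its single point yields a barrier that comes to 39.6 kcal/mol above the reactant at its lowest located minimum, in electronic energy at ωB97X-D/6-311+G(d,p)//B3LYP-D3(BJ)/def2-SVP in the gas phase.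

Now the two ends of the path. Each side has an acetyl group on a nitrogen and one carbon-nitrogen double bond. I take the levels in the same order. I begin with a reaction energy that comes to 1.8 kcal/mol between the reactant and the product, each at its lowest located minimum, in electronic energy at B3LYP-D3(BJ)/def2-SVP in the gas phase. The basis set changes, and I note a reaction energy that comes to 2.2 kcal/mol between the reactant and the product, each at its lowest located minimum, in electronic energy at B3LYP-D3(BJ)/def2-TZVP//B3LYP-D3(BJ)/def2-SVP in the gas phase. The method changes, and the calculation gives a reaction energy that comes to 1.7 kcal/mol between the reactant and the product, each at its lowest located minimum, in electronic energy at ωB97M-V/def2-TZVP//B3LYP-D3(BJ)/def2-SVP in the gas phase. The remaining level supplies a reaction energy that comes to 1.8 kcal/mol between the reactant and the product, each at its lowest located minimum, in electronic energy at ωB97X-D/6-311+G(d,p)//B3LYP-D3(BJ)/def2-SVP in the gas phase.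

I go back to the barriers. I set each one beside the barrier at the geometry's own level, one at a time, and I keep the order. I take the change of basis set to begin with: from B3LYP-D3(BJ)/def2-SVP to B3LYP-D3(BJ)/def2-TZVP//B3LYP-D3(BJ)/def2-SVP the barrier, counted from the reactant at its lowest located minimum, moves by 0.8 kcal/mol: the two values count as about the same; both barriers are in electronic energy in the gas phase. Then comes the change of method: from B3LYP-D3(BJ)/def2-SVP to ωB97M-V/def2-TZVP//B3LYP-D3(BJ)/def2-SVP the barrier, counted from the reactant at its lowest located minimum, rises by 1.5 kcal/mol; both barriers are in electronic energy in the gas phase. Last, from B3LYP-D3(BJ)/def2-SVP to ωB97X-D/6-311+G(d,p)//B3LYP-D3(BJ)/def2-SVP the barrier, counted from the reactant at its lowest located minimum, moves by 0.4 kcal/mol: the two values count as about the same; both barriers are in electronic energy in the gas phase.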